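On the board we have `Br[c:5]1[cH:7][cH:3]o[cH:4]1.CC[CH:9]=[S:6]>>CC[C@@H:9]1[C@@H:3]2O[C@@H:4]([C:5](Br)=[CH:7]2)[S:6]1`. Two bonds have to be made, C3-C9 and C4-S6, and no bond has to break outright. Beside them the double bonds shift: C9-S6 drops to a single bond, C3-C7 drops to a single bond, C5-C4 drops to a single bond, and C7-C5 rises to a double bond. Look at the ring on the left: C3 and C4 are the two carbons on either side of the oxygen, and the bromine stays on C5. The sulfur partner carries its ethyl group on C9. So C3 takes up the carbon end, C4 takes up the sulfur end, and the oxygen ends up as a bridge.

As drawn, from left to right, this step is a hetero-Diels-Alder reaction of a diene with a thiocarbonyl compound.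

At the saddle point the reacting atoms form a ring of six atoms, and the transition state is exo. That saddle point and the minima on both sides were optimised at B3LYP-D3(BJ)/def2-SVP; PBE0-D3(BJ)/def2-SVP and ωB97X-D/def2-TZVP are single points on those same geometries. Two questions now stand on the board. What does each change of level do to the barrier? And how high is the barrier at each level?

Unless something else is named, barriers are counted from the separated molecules and given in electronic energy, in the gas phase, at B3LYP-D3(BJ)/def2-SVP. We begin with the level that keeps the same basis set. In electronic energy in the gas phase, the change from B3LYP-D3(BJ)/def2-SVP to PBE0-D3(BJ)/def2-SVP//B3LYP-D3(BJ)/def2-SVP lowers the barrier, counted from the separated molecules, by 3.2 kcal/mol. Then comes the level with another functional and another basis set. In electronic energy in the gas phase, the change from B3LYP-D3(BJ)/def2-SVP to ωB97X-D/def2-TZVP//B3LYP-D3(BJ)/def2-SVP raises the barrier, counted from the separated molecules, by 6.7 kcal/mol.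

With the shifts written down, we turn to the barriers themselves, in that same order. The barrier in electronic energy above the separated molecules in the gas phase, always with the saddle point and the minima on both sides as optimised at B3LYP-D3(BJ)/def2-SVP, comes to 5.7 kcal/mol at B3LYP-D3(BJ)/def2-SVP, 2.5 kcal/mol at PBE0-D3(BJ)/def2-SVP and 12.4 kcal/mol at ωB97X-D/def2-TZVP.

Now the other end of the path, the product `CC[C@H]1S[C@H]2O[C@@H]1C=C2Br` set against the two separate reactants. For the step as drawn the calculation gives a reaction energy of -14.8 kcal/mol at B3LYP-D3(BJ)/def2-SVP in the gas phase, in electronic energy, between the separate, relaxed molecules of the two sides. Next on the board stands a reaction energy of -22.9 kcal/mol at PBE0-D3(BJ)/def2-SVP//B3LYP-D3(BJ)/def2-SVP in the gas phase, in electronic energy, between the separate, relaxed molecules of the two sides. The final entry is a reaction energy of -14.7 kcal/mol at ωB97X-D/def2-TZVP//B3LYP-D3(BJ)/def2-SVP in the gas phase, in electronic energy, between the separate, relaxed molecules of the two sides.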